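Read off the drawn structures, `C/[CH:5]=[CH:4]/C(OC)OC` has a dimethoxymethyl group on C4 and a methyl group on C5, while `C/[CH:5]=[CH:4]/CC#N` has a cyanomethyl group on C4 and the same methyl group on C5. Each alkene adds `[N-]=[N+]=O`, and the reaction of the dimethoxymethyl member is drawn as `[N-:1]=[N+:6]=[O:3].COC(OC)/[CH:4]=[CH:5]/C>>COC(OC)[C@@H:4]1[N:1]=[N:6][O:3][C@H:5]1C`. In both members N1-C4 and O3-C5 form as new bonds, and a five-membered ring closes. C5-C4 drops to a single bond, and O3-N6 drops to a single bond. The one change stands on C4, an atom that gains a bond, and the methyl group stands on its partner C5.

The forecaster reasoned that the barrier would hang on how much electron density the alkene would offer to the forming N1-C4 bond and on the room left for the approach to C4. It reasoned that both groups would withdraw electrons from C4 to roughly the same degree. The cyanomethyl group was thought to be thin enough to leave the approach of N1 free. The forecaster pictured the acetal carbon as branched and attached to C4, next to the incoming nitrogen end of the dipole. That contact and the lost rotational freedom of the acetal should raise its barrier. The forecaster concluded that the cyanomethyl member would have the lower barrier and that the gap would stay small.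

Unless something else is named, an energy here is an electronic energy at ωB97M-V/def2-TZVP on geometries from B3LYP-D3(BJ)/def2-SVP in the gas phase and a barrier is counted from the separated molecules. The blind forecast that the cyanomethyl member would have the lower barrier does not hold: the barrier in electronic energy above the separated molecules at ωB97M-V/def2-TZVP//B3LYP-D3(BJ)/def2-SVP in the gas phase for the cyanomethyl member, 29.3 kcal/mol, is higher than that for the dimethoxymethyl member, 27.3 kcal/mol. As to the size of the gap, the blind forecast of 1.5 kcal/mol for the gap by which the cyanomethyl member would lie below the other, both barriers taken in electronic energy above the separated molecules at ωB97M-V/def2-TZVP//B3LYP-D3(BJ)/def2-SVP in the gas phase, came out 3.5 kcal/mol too large. In the calculation, the barrier in electronic energy above the separated molecules at ωB97M-V/def2-TZVP//B3LYP-D3(BJ)/def2-SVP in the gas phase of the dimethoxymethyl member lies 2.0 kcal/mol below that of the cyanomethyl member.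

The transition states come next, and in each the reacting atoms form a ring of five atoms. The bond orders are of Wiberg's kind, in the IAO basis, at B3LYP-D3(BJ)/def2-SVP. The varied group stands on C4, and N1-C4 is the new bond to ask about; O3-C5 then closes at the carbon bearing the methyl group. Across both members, the two members are about the same in the O3-C5 distance, the N1-C4 distance, the mean share of their change in bond order that the two forming bonds have made and the synchronicity, all at the transition state. Where the step ends, the reaction energy in electronic energy between the separate, relaxed molecules of the two sides at ωB97M-V/def2-TZVP//B3LYP-D3(BJ)/def2-SVP in the gas phase for the dimethoxymethyl member, -14.4 kcal/mol, is lower than that for the cyanomethyl member, -12.6 kcal/mol. The barriers can also be read at the level used for the geometries, where the barrier in electronic energy above the separated molecules at B3LYP-D3(BJ)/def2-SVP in the gas phase for the dimethoxymethyl member, 22.0 kcal/mol, is lower than that for the cyanomethyl member, 23.8 kcal/mol.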